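What barrier does this step have at the level of its optimised structures, and what do the other levels give on those structures?

The ring in which the bonds change, at the saddle point of the step `CCC[N+:9](=[CH2:3])[B-:4](F)(F)[CH2:6]/[CH:8]=[CH:7]/C>>CCC[N:9]([CH2:3][C@H:7](C)[CH:8]=[CH2:6])[B:4](F)F`, holds six atoms, C3, N9, B4, C6, C8 and C7, and has the chair shape. As drawn, from left to right, this step is a transfer of the allyl group from boron to the imine carbon within the adduct of an allylborane with an imine, over a ring of six, giving an aminoborane.

On the left side, B4 carries two fluorine atoms, N9 and the methylene carbon C6. C6 is joined to C8, and C8 is double-bonded to C7, which bears a methyl group. N9 carries a propyl group and is double-bonded to C3, a methylene end, with a formal positive charge on N9 and a formal negative charge on B4. Reading across to the right side, C7-C3 forms and C6-B4 breaks. C8-C6 rises to a double bond, C7-C8 drops to a single bond, and N9-C3 drops to a single bond. The right side carries no formal charges, and B4 stays on N9 with its two fluorine atoms.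

The saddle point and the minima on both sides were optimised at B3LYP-D3(BJ)/def2-SVP, and every other level here is a single point on those structures. How high is the barrier at the level of the optimisation? What do the single points give for the barrier and for the reaction energy?

Unless something else is named, barriers are counted from the reactant at its lowest located minimum and given in electronic energy, in the gas phase, at B3LYP-D3(BJ)/def2-SVP. For the step the calculation gives a 5.9 kcal/mol barrier at B3LYP-D3(BJ)/def2-SVP in the gas phase, in electronic energy, above the reactant at its lowest located minimum. Beside it stands a -21.0 kcal/mol reaction energy at B3LYP-D3(BJ)/def2-SVP in the gas phase, in electronic energy, between the reactant and the product, each at its lowest located minimum.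

The next level differs in its basis set. On those geometries the calculation yields a 5.7 kcal/mol barrier at B3LYP-D3(BJ)/6-31G(d)//B3LYP-D3(BJ)/def2-SVP in the gas phase, in electronic energy, above the reactant at its lowest located minimum. With that barrier goes a -21.3 kcal/mol reaction energy at B3LYP-D3(BJ)/6-31G(d)//B3LYP-D3(BJ)/def2-SVP in the gas phase, in electronic energy, between the reactant and the product, each at its lowest located minimum. From B3LYP-D3(BJ)/def2-SVP to B3LYP-D3(BJ)/6-31G(d)//B3LYP-D3(BJ)/def2-SVP the barrier, counted from the reactant at its lowest located minimum, moves by 0.2 kcal/mol: the two values count as about the same; both barriers are in electronic energy in the gas phase.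

The next level keeps that basis set and has no dispersion term. On the same geometries the calculation returns a 7.2 kcal/mol barrier at B3LYP/6-31G(d)//B3LYP-D3(BJ)/def2-SVP in the gas phase, in electronic energy, above the reactant at its lowest located minimum. Alongside stands a -21.2 kcal/mol reaction energy at B3LYP/6-31G(d)//B3LYP-D3(BJ)/def2-SVP in the gas phase, in electronic energy, between the reactant and the product, each at its lowest located minimum. From B3LYP-D3(BJ)/def2-SVP to B3LYP/6-31G(d)//B3LYP-D3(BJ)/def2-SVP the barrier, counted from the reactant at its lowest located minimum, rises by 1.3 kcal/mol; both barriers are in electronic energy in the gas phase.

The last level takes another functional on that basis set. On those geometries the result is a 6.4 kcal/mol barrier at M06-2X/6-31G(d)//B3LYP-D3(BJ)/def2-SVP in the gas phase, in electronic energy, above the reactant at its lowest located minimum. Paired with it is a -23.4 kcal/mol reaction energy at M06-2X/6-31G(d)//B3LYP-D3(BJ)/def2-SVP in the gas phase, in electronic energy, between the reactant and the product, each at its lowest located minimum. From B3LYP-D3(BJ)/def2-SVP to M06-2X/6-31G(d)//B3LYP-D3(BJ)/def2-SVP the barrier, counted from the reactant at its lowest located minimum, moves by 0.5 kcal/mol: the two values count as about the same; both barriers are in electronic energy in the gas phase.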